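`N#C[C:4]([CH:6]=[CH2:8])=[CH2:9].C[C:7](c1ccco1)=[S:2]`

C8-C7 and C9-S2 have to be made in `N#C[C:4]([CH:6]=[CH2:8])=[CH2:9].C[C:7](c1ccco1)=[S:2]>>C[C@@:7]1(c2ccco2)[CH2:8][CH:6]=[C:4](C#N)[CH2:9][S:2]1`. As drawn, from left to right, this step is a hetero-Diels-Alder reaction of a diene with a thiocarbonyl compound.

What reacts on the left? The diene is a chain of four carbons, C9, C4, C6 and C8, with its double bonds at C4-C9 and C8-C6. C9 and C8 are its methylene ends, C6 bears one hydrogen, and C4 bears a cyano group. The thiocarbonyl compound has a double bond between C7 and S2. Its C7 bears a methyl group and a furan ring, joined through the ring carbon next to the ring oxygen.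

What stands on the right? There is one molecule, a six-membered ring of five carbons and one sulfur, running S2, C7, C8, C6, C4, C9 and back to S2. C7 is a stereocentre in this ring, drawn with one configuration.

Which end of the diene bonds to which atom? The methylene end on C6 bonds to C7, and the methylene end on C4 bonds to S2.

What is lost? No bond breaks outright. C7-S2 drops to a single bond, C8-C6 drops to a single bond, and C4-C9 drops to a single bond. C6-C4 rises to a double bond.

The two levels differ in how the energy is computed, not in the structures: the geometries are those of B3LYP-D3(BJ)/def2-SVP; the energies are electronic, in the gas phase; each reaction energy is taken between the separate, relaxed molecules of the two sides. This step's reaction energy reads -33.7 kcal/mol at B3LYP-D3(BJ)/def2-SVP and -38.1 kcal/mol at ωB97M-V/def2-TZVP; the shift is -4.4 kcal/mol. Among the 160 steps counted for this class, the same change of level shifts the reaction energy by -3.8 kcal/mol in the median, by -5.9 kcal/mol to -1.6 kcal/mol in eight of ten; this step is not among those counted; it lies inside that span. As to a further step of the class, the estimate of the reaction energy at ωB97M-V/def2-TZVP is the value at B3LYP-D3(BJ)/def2-SVP less 3.8 kcal/mol, give or take 2.2 kcal/mol (how far that span reaches from its median); the margin is on the shift between the two levels alone, not on how accurate either level is; the margin, 2.2 kcal/mol, is more than half of the median's 3.8 kcal/mol: the rule tells which way the reaction energy shifts rather than by how much. This step by the rule: -33.7 kcal/mol less 3.8 kcal/mol comes to -37.5 kcal/mol; the value computed at ωB97M-V/def2-TZVP is -38.1 kcal/mol; the difference, 0.6 kcal/mol, is inside the margin; if the 3.8 kcal/mol is left out, the gap comes to 4.4 kcal/mol.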